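Look with me at what is drawn: `[CH:6](/C(=O)c1cc2c([nH]c(=O)o2)cc1)=[CH:9]\c1ccccc1.[CH:4]1[CH:2]=[CH:7]C[CH:8]=1.O=c1c(c(c1Nc1ccccc1)Nc1ccccc1)=O>>O=c1[nH]c2c(cc(cc2)C([C@H:6]2[C@H:8]3[CH:4]=[CH:2][C@H:7](C3)[C@@H:9]2c2ccccc2)=O)o1.c1ccc(Nc2c(c(c2Nc2ccccc2)=O)=O)cc1`. What sits on the reacting atoms? C6 carries the ketone carbonyl, which leads on to the fused bicyclic ring, and C9 carries a phenyl ring. C6 and C9 share the double bond of the substrate. C7 and C8 are the outer carbons of the diene in the cyclopentadiene, and the ring methylene joins them. You will also notice that the diphenylsquaramide is drawn the same on both sides.

This is a Diels-Alder reaction of an unsaturated carbonyl compound with a squaramide beside it.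

Which bonds must change? C9-C7 forms and C6-C8 forms. C6-C9 falls to a single bond, as do C7-C2 and C4-C8, while C2-C4 becomes a double bond.

What can you reason out from the drawing? The forecaster was shown the drawings, the bonds that change, the method and the questions, and no number. The forecaster reasoned that the ketone would polarise the alkene and make C9 its electrophilic end. It expected a larger orbital coefficient at C9, so C9-C7 should be the shorter of the two forming bonds at the transition state. The forecaster judged that the phenyl group on C9 would work against this imbalance, so it expected only a moderate one. The forecaster reasoned that the phenyl group would also raise the barrier, since C9 would give up its conjugation with the ring. The forecaster expected the diphenylsquaramide to lower the barrier by drawing electron density from the ketone. Both energies and geometries were produced by OrbMol v2, a neural network potential. The potential imitates ωB97M-V with def2-TZVPD. A small network trained on similar steps at the potential's target DFT level corrected geometries and energies alike.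

Now to the saddle point: how long are the forming bonds there? The calculation finds lengths of 2.01 Å for C9-C7 and 2.45 Å for C6-C8 in the transition structure. The forecast of 2.10 Å for C9-C7 came out 0.09 Å too long. The guess of 2.50 Å for C6-C8 ended up 0.05 Å too long. For comparison, you have C9-C7 measuring 1.57 Å at the path's end and a C6-C8 distance of 1.58 Å at the end of the path.

What do the bond orders tell you? Wiberg bond orders come from GFN2-xTB. The new bonds appear with C9-C7 with a bond order of 0.43 at the transition state and C6-C8 with a bond order of 0.20. The alkene of the substrate shows C6-C9 with a bond order of 1.36. Around the diene you read C7-C2 with a bond order of 1.38, C2-C4 with a bond order of 1.40 and C4-C8 with a bond order of 1.51.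

How high is the climb? Numbers mean gas-phase electronic energy, measured from the minimum on the reactant side; in that minimum the molecules lie together as a single complex. For this step the computation yields a barrier of 17.4 kcal/mol. The blind forecast of 14.0 kcal/mol for the barrier lay 3.4 kcal/mol too low. The barrier is counted from one conformer and arrangement of the partners, and a lower one may exist.

And what of the products? Here you read a -16.6 kcal/mol reaction energy, between the two end minima, with the products still together as one complex. A hydrogen bond that is not drawn joins a hydrogen on nitrogen of the diphenylsquaramide to a carbonyl oxygen (two bonds from C6) at all three points. A hydrogen bond that is not drawn joins another hydrogen on nitrogen of the diphenylsquaramide to a carbonyl oxygen (two bonds from C6) at all three points. The carbonyl group on the alkene lies under the diene (endo), and the other approach is not told here.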